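Look first at the groups around the reacting atoms in `O(c1c(cc([c:7]c1-c1ccc(nc1)OC)N(C[CH:8]=[CH2:2])C(=O)Nc1ncccc1)OC)C>>c1c(ccc(n1)OC)-c1c(OC)c(cc2N(C(Nc3ccccn3)=O)C[CH:8][CH2:2][c:7]12)OC`. C7 is the radical carbon of the benzene ring. One ring neighbour of C7 carries the nitrogen, and the other carries a methoxypyridine ring. That nitrogen bears the urea group and an allyl group, whose double bond joins C8 to the terminal methylene carbon C2. Which bonds change? C2-C7 forms, and C2-C8 turns into a single bond, leaving the radical on C8. The drawing shows a closure of a six-membered ring by an aryl radical at an allyl group.

What could you say from the drawing alone? The forecaster reasoned that an aryl radical would be very reactive. It argued that the step should be strongly exothermic, so the intrinsic barrier should be small and the transition state early. The forecaster expected an added cost from the tether, which would have to bend for C2 to reach the radical lobe. It expected the urea group to twist as well, with some stabilisation lost. The forecaster reasoned that an early step should leave C2-C7 long at the saddle point.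

How long is the forming bond there? The optimised structure shows C2-C7 at 2.32 Å at the saddle, beside C2-C8 of length 1.35 Å in the transition state. The guess of 2.30 Å for C2-C7 turned out 0.02 Å too short. Now compare the two sides of the step: you find C2-C8 of length 1.32 Å at the path's reactant end and C2-C8 at 1.49 Å at the path's product end. The new bond measures C2-C7 at 1.51 Å at the path's product end.

How high is the climb? Counting starts at the reactant-side minimum, in gas-phase electronic energy. Behind both geometries and energies stands the neural network potential OrbMol v2. The computation yields a barrier that comes to 3.5 kcal/mol. The blind forecast of 8.5 kcal/mol for the barrier ended up 5.0 kcal/mol too high. And the energy of the step overall? You find a -40.3 kcal/mol reaction energy between the minima at either end. One initial conformer stands behind the barrier. The potential approximates ωB97M-V in def2-TZVPD.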